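Let us start with what the two paths have in common. You begin both from the same pair of molecules, `c1ccc([N-:5][N+:3]#[CH:7])cc1` and `COC(=O)OC[C:2]#[CH:9]`. In the one, a phenyl group stands on N5, which carries the formal negative charge; N5 is bonded to N3, which carries the formal positive charge; and N3 is tied by a triple bond to C7, a carbon with one hydrogen. In the other, a triple bond joins C9, again a carbon with one hydrogen, to C2, and C2 carries a methylene group that leads through oxygen to a methyl carbonate. What has to happen? N5 and C7 are the two ends of a chain of three atoms, C2 and C9 are the two ends of a triple bond, and each end of the chain must bond to one carbon of that triple bond. Two bonds form, and either way the product is a ring of five atoms with N3 and N5 side by side in it. The phenyl group stays on N5 and the carbonate chain stays on C2.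

Where, then, is the fork? It lies in which carbon goes to which end. On the substituted carbon at nitrogen path the reaction runs as `c1ccc([N-:5][N+:3]#[CH:7])cc1.COC(=O)OC[C:2]#[CH:9]>>COC(=O)OC[c:2]1[n:5](-c2ccccc2)[n:3][cH:7][cH:9]1`: C7-C9 forms and N5-C2 forms, and the carbon bearing the chain ends up bonded to the nitrogen with the phenyl group. On the substituted carbon at carbon path it runs as `c1ccc([N-:5][N+:3]#[CH:7])cc1.COC(=O)OC[C:2]#[CH:9]>>COC(=O)OC[c:2]1[cH:7][n:3][n:5](-c2ccccc2)[cH:9]1`: C7-C2 forms and N5-C9 forms, and the carbon bearing the chain ends up bonded to C7. You get two different rings from the same atoms. That leaves you two questions to carry along. Which pairing comes to the lower barrier? And in what do the two transition states differ?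

Before you walk along the paths, a word on the yardsticks: bond orders are Wiberg bond orders in the IAO basis and charges are IAO charges, at B3LYP-D3(BJ)/def2-SVP. Each path passes through a transition state in which the reacting atoms form a ring of five atoms. How far has each new bond come there? The transition state is early in both paths. Take the path that joins C2 to N5. C7-C9 has made 18% of its change in bond order at the transition state of the substituted carbon at nitrogen path, and N5-C2 has made 11% of its change in bond order. Now turn to the path that joins C2 to C7. C7-C2 has made 17% of its change in bond order at the transition state of the substituted carbon at carbon path, and N5-C9 has made 15% of its change in bond order. How do those two bonds stand against each other? At the transition state of the substituted carbon at carbon path, C7-C2 and N5-C9 are about equally far along.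

How high is each barrier? You need one convention for the energies: unless something else is named, an energy here is an electronic energy at ωB97M-V/def2-TZVP on geometries from B3LYP-D3(BJ)/def2-SVP in the gas phase and a barrier is counted from the separated molecules. For the two paths, going from the substituted carbon at carbon path to the substituted carbon at nitrogen path lowers the barrier in electronic energy above the separated molecules at ωB97M-V/def2-TZVP//B3LYP-D3(BJ)/def2-SVP in the gas phase by 1.6 kcal/mol, from 7.5 kcal/mol to 5.9 kcal/mol. On these barriers, the substituted carbon at nitrogen path is favoured over the substituted carbon at carbon path, of the paths computed.

In what do the two transition states differ? Look at N5, the atom that receives a new bond on both paths. The charge on N5 at the transition state of the substituted carbon at carbon path, -0.18 e, is more positive than that at the transition state of the substituted carbon at nitrogen path, -0.21 e. Now go around the forming ring to the carbons. The path that joins C2 to N5 shows -0.22 e on C9 at the transition state of the substituted carbon at nitrogen path and -0.03 e on C2, beside -0.12 e on C7. The path that joins C2 to C7 shows -0.19 e on C9 at the transition state of the substituted carbon at carbon path and -0.06 e on C2, beside -0.14 e on C7.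

And the two rings as products? The reaction energy in electronic energy between the separate, relaxed molecules of the two sides at ωB97M-V/def2-TZVP//B3LYP-D3(BJ)/def2-SVP in the gas phase on the substituted carbon at carbon path, -113.8 kcal/mol, and that on the substituted carbon at nitrogen path, -113.3 kcal/mol, are about the same. Finally, for the method behind the geometries, the barrier in electronic energy above the separated molecules at B3LYP-D3(BJ)/def2-SVP in the gas phase on the substituted carbon at carbon path, 4.2 kcal/mol, is higher than that on the substituted carbon at nitrogen path, 2.1 kcal/mol.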